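`COc1ccc2c(c1[CH:9]=[O:8])C[C@@H](O)OC2.[FeH2:6]<-1<-2(<-[C-]#[O+])<-[P:2](C(C)C)(C(C)C)CC[NH:5]1CC[P:1]2(C(C)C)C(C)C`

A: Which groups sit next to the iron atom Fe6 in this step? `COc1ccc2c(c1[CH:9]=[O:8])C[C@@H](O)OC2.[FeH2:6]<-1<-2(<-[C-]#[O+])<-[P:2](C(C)C)(C(C)C)CC[NH:5]1CC[P:1]2(C(C)C)C(C)C>>COc1ccc2c(c1[CH2:9][O-:8])C[C@@H](O)OC2.[FeH+:6]<-1<-2(<-[C-]#[O+])<-[P:2](C(C)C)(CC[NH:5]1CC[P:1]2(C(C)C)C(C)C)C(C)C`

B: The ligands on Fe6 at the start include carbon monoxide and an amine pincer with two diisopropylphosphino arms. Two-carbon chains link N5 to P1 and to P2, hydrogens H6a and H6b sit on Fe6, and H5 sits on the amine nitrogen N5.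

A: The source of geometries and energies is a neural network potential, OrbMol v2. The partner carries an aldehyde group, C9 with O8, on a benzene ring with a methoxy group, and that benzene ring is fused to a six-membered ring holding an oxygen atom and a carbon with a hydroxy group.

B: Which atoms take part?

A: In the drawing C9-H6a forms, and Fe6-H6a breaks.

B: The step is the shift of a hydride from a pincer complex of iron to a carbonyl group, as far as the ion pair.

A: Do the partners begin apart?

B: The two drawn molecules form a single complex at the start.

A: What spin state does the iron complex take?

B: The complex was taken as a singlet throughout.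

A: This is one step of the cycle, from a complex taken as already formed.

B: Where does H6a sit on its way across?

A: At the saddle point C9-H6a stands at 1.58 Å, and at the saddle point Fe6-H6a stands at 1.67 Å.

B: What of the carbonyl group and the amine hydrogen?

A: O8-C9 is 1.25 Å in the transition structure, and O8···H5 comes to 1.85 Å at the saddle. N5-H5 is 1.03 Å at the transition state.

B: And the other atoms around the iron?

A: Fe6-N5 measures 2.07 Å at the saddle, and Fe6-P2 comes to 2.23 Å at the saddle. Fe6-P1 is 2.21 Å in the transition structure, and Fe6-H6b is 1.53 Å at the saddle.

B: What about the reactant form and the product form?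

A: Bond lengths at the start and the end are left out, as too few were checked.

B: Does Fe6 let go of H6a in the product form?

A: Though it is not drawn, at the end H6a is still held by Fe6 as well.

B: Where does H5 finish, and where do the ions finish?

A: At the end H5 is still on N5 and holds O8, and the two ions lie together as a pair.

B: Now the energies.

A: OrbMol v2 approximates ωB97M-V/def2-TZVPD; a small network taught at this level on like steps corrected the electronic energies. Electronic energies include no zero-point energy, and a hydrogen moves in this step. Barriers are counted from the starting form, in gas-phase electronic energy.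

B: The step needs a climb of 6.9 kcal/mol to the saddle point. Only one starting arrangement and conformer of the partners was followed.

A: Counted from the start, the final form is 4.9 kcal/mol higher, and the profile also holds a return barrier of 2.0 kcal/mol. In one direction, forward or back, the barrier is near the method's error.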